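`CO[C:4]([O:5][C@H:9](C(N)=O)[CH:7]=[CH2:6])=[CH2:8]`

Notes to self on this step. C4 carries the methoxy group, is bonded to O5 and has a double bond to the methylene end C8. C9 carries the carboxamide group and is bonded to O5 and C7, and C7 has a double bond to the methylene end C6. O5 bridges the two fragments. The reaction as drawn: `CO[C:4]([O:5][C@H:9](C(N)=O)[CH:7]=[CH2:6])=[CH2:8]>>CO[C:4](=[O:5])[CH2:8][CH2:6]/[CH:7]=[CH:9]/C(N)=O`. C8-C6 forms and O5-C9 breaks in the same step. C4-O5 rises to a double bond and C9-C7 gains double-bond character, while C8-C4 and C7-C6 each drop to a single bond. The reacting atoms C8, C4, O5, C9, C7 and C6 form a ring of six atoms at the transition state, and its shape is a boat.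

The step drawn here, read from left to right, is a Claisen-type [3,3]-sigmatropic rearrangement of an allyl vinyl or allyl aryl ether, sulfide or amine.

From the structures one would expect the methoxy group on C4 to ease the shift. The forecaster mistakenly reasoned that the carboxamide on C9 would stabilize partial positive character at C9 as O5-C9 loosened, when in fact this group withdraws electrons and destabilizes such a charge. The forecaster expected the boat to cost energy against a chair. The forecaster concluded that this cost would leave the barrier above that of a chair path. The forecaster reasoned that the step would trade a weak carbon-oxygen single bond and a carbon-carbon double bond for a strong carbonyl double bond, a new carbon-carbon single bond and a conjugated amide. The forecaster concluded that the step should run strongly downhill.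

How high is the climb? Unless something else is named, an energy here is an electronic energy at ωB97M-V/def2-TZVP on geometries from B3LYP-D3(BJ)/def2-SVP in the gas phase, and a barrier is counted from the reactant at its lowest located minimum. On that count the calculation arrives at a barrier in electronic energy above the reactant at its lowest located minimum at ωB97M-V/def2-TZVP//B3LYP-D3(BJ)/def2-SVP in the gas phase that comes to 26.7 kcal/mol. The blind forecast of 31.0 kcal/mol for the barrier in electronic energy above the reactant at its lowest located minimum at ωB97M-V/def2-TZVP//B3LYP-D3(BJ)/def2-SVP in the gas phase was 4.3 kcal/mol too high.

A second starting point is the path's own end. There the step shows a barrier in electronic energy above the minimum at the reactant end of the path at ωB97M-V/def2-TZVP//B3LYP-D3(BJ)/def2-SVP in the gas phase that comes to 22.9 kcal/mol.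

Next, the level of theory. With the saddle point and the minima on both sides kept as optimised at B3LYP-D3(BJ)/def2-SVP, the barrier in electronic energy above the reactant at its lowest located minimum in the gas phase comes to 19.8 kcal/mol at B3LYP-D3(BJ)/def2-SVP, 27.2 kcal/mol at M06-2X/6-311+G(d,p), 22.9 kcal/mol at PBE0-D3(BJ)/def2-TZVP and 26.7 kcal/mol at ωB97M-V/def2-TZVP. Two shifts go with that list. Set against B3LYP-D3(BJ)/def2-SVP, M06-2X/6-311+G(d,p)//B3LYP-D3(BJ)/def2-SVP raises the barrier, counted from the reactant at its lowest located minimum, by 7.4 kcal/mol, both in electronic energy in the gas phase. Likewise, set against B3LYP-D3(BJ)/def2-SVP, PBE0-D3(BJ)/def2-TZVP//B3LYP-D3(BJ)/def2-SVP raises the barrier, counted from the reactant at its lowest located minimum, by 3.1 kcal/mol, both in electronic energy in the gas phase.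

Solvent comes last, with two continuum models for each of two solvents. Going from the gas phase to a conductor-like polarizable continuum model of acetonitrile at B3LYP-D3(BJ)/def2-SVP, in electronic energy, moves the barrier, counted from the reactant at its lowest located minimum, by 0.5 kcal/mol, which counts as about the same. Likewise, going from the gas phase to the SMD (solvation model based on density) continuum model of acetonitrile at B3LYP-D3(BJ)/def2-SVP, in electronic energy, moves the barrier, counted from the reactant at its lowest located minimum, by 0.4 kcal/mol, which counts as about the same. For the second solvent, going from the gas phase to a conductor-like polarizable continuum model of toluene at B3LYP-D3(BJ)/def2-SVP, in electronic energy, moves the barrier, counted from the reactant at its lowest located minimum, by 0.3 kcal/mol, which counts as about the same. The other model adds this: going from the gas phase to the SMD (solvation model based on density) continuum model of toluene at B3LYP-D3(BJ)/def2-SVP, in electronic energy, moves the barrier, counted from the reactant at its lowest located minimum, by 0.1 kcal/mol, which counts as about the same.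

Now where the step leads. The path ends with a reaction energy of -41.2 kcal/mol in electronic energy between the minima at the two ends of the path at ωB97M-V/def2-TZVP//B3LYP-D3(BJ)/def2-SVP in the gas phase. The geometry's own level gives a reaction energy of -40.9 kcal/mol in electronic energy between the minima at the two ends of the path at B3LYP-D3(BJ)/def2-SVP in the gas phase. The separate molecules show a reaction energy of -37.0 kcal/mol in electronic energy between the separate, relaxed molecules of the two sides at ωB97M-V/def2-TZVP//B3LYP-D3(BJ)/def2-SVP in the gas phase. The blind forecast of -27.0 kcal/mol for the reaction energy in electronic energy between the separate, relaxed molecules of the two sides at ωB97M-V/def2-TZVP//B3LYP-D3(BJ)/def2-SVP in the gas phase was 10.0 kcal/mol too high.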